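`C[C:9](/[CH:1]=[CH:4]\[CH:5]=[C:8](\c1ccoc1)[CH:11]=[CH2:3])=[CH2:6]`

The bond to make is C3-C6, and the drawing shows none to break: `C[C:9](/[CH:1]=[CH:4]\[CH:5]=[C:8](\c1ccoc1)[CH:11]=[CH2:3])=[CH2:6]>>C/[C:9]1=[CH:1]/[CH:4]=[CH:5]\[C:8](c2ccoc2)=[CH:11]/[CH2:3][CH2:6]1`. C3 and C6 are the two methylene ends of the chain, so a ring closes. I count its atoms as drawn: C3, C11, C8, C5, C4, C1, C9 and C6, eight in all. C3-C11, C8-C5, C4-C1 and C9-C6 each drop to a single bond. C11-C8, C5-C4 and C1-C9 each rise to a double bond. The furan ring stays on C8, and the methyl group stays on C9.

As drawn, from left to right, this step is an 8 pi electrocyclic ring closure of an octatetraene. The barrier is counted from the lowest conformer of the tetraene; the reactant end of the computed path is a coiled form of the chain that lies above that conformer, so a height counted from that end is smaller and is not the barrier of the reaction.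

Now I fix the structures. The saddle point and the minima on both sides were optimised at B3LYP-D3(BJ)/def2-SVP, and every other level is a single point on those geometries. I have three questions. How high is the barrier? How far does that number differ from level to level? What does the reaction energy come to at each level?

The level is B3LYP-D3(BJ)/def2-SVP in the gas phase, the energies are given in electronic energy and a barrier is counted from the reactant at its lowest located minimum, unless something else is named. I start with the level of the geometries, where the calculation finds a barrier of 10.5 kcal/mol at B3LYP-D3(BJ)/def2-SVP in the gas phase, in electronic energy, above the reactant at its lowest located minimum. I keep the geometries and the basis set and leave out the dispersion term, and that gives a barrier of 13.4 kcal/mol at B3LYP/def2-SVP//B3LYP-D3(BJ)/def2-SVP in the gas phase, in electronic energy, above the reactant at its lowest located minimum. Then I swap the basis set alone and write down a barrier of 11.5 kcal/mol at B3LYP-D3(BJ)/def2-TZVP//B3LYP-D3(BJ)/def2-SVP in the gas phase, in electronic energy, above the reactant at its lowest located minimum. Three other levels remain. The next one brings a barrier of 11.8 kcal/mol at M06-2X/6-31G(d)//B3LYP-D3(BJ)/def2-SVP in the gas phase, in electronic energy, above the reactant at its lowest located minimum. After it comes a barrier of 9.4 kcal/mol at PBE0-D3(BJ)/def2-SVP//B3LYP-D3(BJ)/def2-SVP in the gas phase, in electronic energy, above the reactant at its lowest located minimum. I close the barriers with a barrier of 12.8 kcal/mol at ωB97X-D/6-311+G(d,p)//B3LYP-D3(BJ)/def2-SVP in the gas phase, in electronic energy, above the reactant at its lowest located minimum.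

Now the reaction energies, level by level in the same order. I begin with a -14.7 kcal/mol reaction energy at B3LYP-D3(BJ)/def2-SVP in the gas phase, in electronic energy, between the reactant and the product, each at its lowest located minimum. Next I note a -12.7 kcal/mol reaction energy at B3LYP/def2-SVP//B3LYP-D3(BJ)/def2-SVP in the gas phase, in electronic energy, between the reactant and the product, each at its lowest located minimum. The change of basis set brings a -11.5 kcal/mol reaction energy at B3LYP-D3(BJ)/def2-TZVP//B3LYP-D3(BJ)/def2-SVP in the gas phase, in electronic energy, between the reactant and the product, each at its lowest located minimum. After that I have a -19.2 kcal/mol reaction energy at M06-2X/6-31G(d)//B3LYP-D3(BJ)/def2-SVP in the gas phase, in electronic energy, between the reactant and the product, each at its lowest located minimum. Then comes a -20.4 kcal/mol reaction energy at PBE0-D3(BJ)/def2-SVP//B3LYP-D3(BJ)/def2-SVP in the gas phase, in electronic energy, between the reactant and the product, each at its lowest located minimum. I finish this list with a -18.7 kcal/mol reaction energy at ωB97X-D/6-311+G(d,p)//B3LYP-D3(BJ)/def2-SVP in the gas phase, in electronic energy, between the reactant and the product, each at its lowest located minimum.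

Back to the barrier, and to the shifts. What does the dispersion term do here? At B3LYP-D3(BJ)/def2-SVP, in electronic energy, the D3(BJ) dispersion term lowers the barrier, counted from the reactant at its lowest located minimum, by 2.9 kcal/mol. What about the basis set? Set against B3LYP-D3(BJ)/def2-SVP, B3LYP-D3(BJ)/def2-TZVP//B3LYP-D3(BJ)/def2-SVP moves the barrier, counted from the reactant at its lowest located minimum, by 1.0 kcal/mol: the two values count as about the same; both barriers are in electronic energy in the gas phase. I turn to the other levels, one at a time. Set against B3LYP-D3(BJ)/def2-SVP, M06-2X/6-31G(d)//B3LYP-D3(BJ)/def2-SVP raises the barrier, counted from the reactant at its lowest located minimum, by 1.3 kcal/mol; both barriers are in electronic energy in the gas phase. One more shift remains. Set against B3LYP-D3(BJ)/def2-SVP, ωB97X-D/6-311+G(d,p)//B3LYP-D3(BJ)/def2-SVP raises the barrier, counted from the reactant at its lowest located minimum, by 2.3 kcal/mol; both barriers are in electronic energy in the gas phase.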